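Study note, step as drawn: `Brc1ccc(OCc2ccc(cc2)Cl)c(c1)CN1CCC([N:7](CCC[CH2:1][Br:4])CC)CC1>>N1(CCC(CC1)[N+:7]1(CC)CCC[CH2:1]1)Cc1cc(ccc1OCc1ccc(cc1)Cl)Br.[Br-:4]`.

The forecaster thought of charge before anything else: a neutral reactant should give a cationic nitrogen and a bromide ion, and that charge would have only the nearby ion pair to lean on. As drawn, the step is a displacement of bromide by an amine of the same chain, which closes a ring. The forecaster reasoned that this cost of making charge would push the barrier up. Several features should pull it down again: a fairly electron-rich nitrogen carrying three alkyl groups, polarizable substituents able to share positive charge, bromide as a good leaving group, and an open primary carbon at C1. The tether was thought to bring N7 close to C1, and folding the chain should cost little. Against that, the ethyl group and the ring carbon on N7 should get in the way somewhat, and the closure should bend N7, C1 and Br4 away from a straight line. The forecaster inferred one figure for the barrier from this balance.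

The forecaster expected C1-Br4 to be stretched at the transition state, since bromide should need that stretch before it can carry its charge. N7-C1 was thought to be fairly well developed there, and the forecaster argued that the ring closure and the groups on N7 would keep it from getting much shorter.

Now the calculation. The origin of the structures and energies is OrbMol v2, a neural network potential. Barriers start from the reactant-side minimum, as gas-phase electronic energy, unless said otherwise. The step comes out with a barrier of 23.7 kcal/mol. The blind guess of 24.0 kcal/mol for the barrier came out 0.3 kcal/mol too high. For the step overall, the calculation shows a -2.0 kcal/mol reaction energy, from start to end of the path, where the products remain together as an ion pair. The path started from one initial conformer.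

On to the geometry. GFN2-xTB supplied the bond orders, of Wiberg's kind. How far have the two bonds changed? The computation shows an N7-C1 bond order of 0.32 at the saddle alongside a C1-Br4 bond order of 0.56. For the leaving bromide, the optimised structures have C1-Br4 at 1.95 Å at the path's reactant end and C1-Br4 measuring 2.49 Å at the saddle point. The guess of 2.60 Å for C1-Br4 lay 0.11 Å too long. For the new bond, the same computation finds N7-C1 of length 1.53 Å at the path's product end and N7-C1 measuring 2.07 Å at the transition state. The guess of 2.10 Å for N7-C1 was 0.03 Å too long. The potential stands in for ωB97M-V/def2-TZVPD.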